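The ring of atoms in which the bonds change in `Cl[C:6]#[N+:2][O-:3].COC[CH:7]=[CH2:5]>>COC[C@H:7]1[C:6](Cl)=[N:2][O:3][CH2:5]1` has five members at the saddle point: C6, N2, O3, C5 and C7. One partner, `Cl[C:6]#[N+:2][O-:3]`, is a short chain. C6 bears a chlorine atom and is joined by a triple bond to N2, and N2 carries a formal positive charge and bears O3, which carries a formal negative charge. The other partner, `COC[CH:7]=[CH2:5]`, brings the two carbon atoms of its double bond. C5 is a methylene end with two hydrogens, and C7 bears one hydrogen and the methoxymethyl group. Three atoms from the chain and two from the double bond make up those five.

Which end meets which can be read from the product, `COC[C@H:7]1[C:6](Cl)=[N:2][O:3][CH2:5]1`. There O3 is bonded to C5 and C6 is bonded to C7, so the methoxymethyl group ends up on the ring carbon next to C6. Two new bonds thus arise, C6-C7 and O3-C5, each linking an end of the chain to an end of the double bond. C6-N2 drops to a double bond. C7-C5 drops to a single bond. O3-N2 is drawn as a single bond on both sides of the arrow. The formal charges on N2 and O3 are absent from the drawn product, which has a ring of five atoms. No hydrogen moves, and no pair of atoms bonded in the partners comes apart.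

Each number in a solvent rests on single points at the gas-phase geometries, in electronic energy at B3LYP-D3(BJ)/def2-SVP, and is set against the gas phase; the barrier is counted from the complex of the two partners; up to 0.5 kcal/mol counts as about the same. The calculation assigns the step a barrier of 11.6 kcal/mol in the gas phase. The ether oxygen of the side chain on C7 is bonded to the same two carbon atoms in the partner and in the product. In acetonitrile the conductor-like model raises the barrier by 0.2 kcal/mol and SMD lowers it by 0.3 kcal/mol: both count as about the same as in the gas phase. The chlorine atom stays on C6, outside the ring of the product. In toluene the conductor-like model raises the barrier by 0.1 kcal/mol and SMD leaves it unchanged to the tenth of a kcal/mol: both count as about the same as in the gas phase. Between the two solvents in the conductor-like model the barrier differs by 0.1 kcal/mol, which counts as about the same. C7 is drawn as a stereocentre in the product, with one configuration. Charges are IAO charges. The labelled atoms are C6, N2 and O3 of the chain and C7 and C5 of the double bond; at them C6-C7 and O3-C5 form, C6-N2 drops to a double bond, C7-C5 drops to a single bond, and O3-N2 is drawn single throughout. Signs aside, the labelled atoms bear 0.23 e less charge at the transition state than at the reactant end of the path. Take 100 steps computed alike whose labelled atoms bear over 0.10 e less charge, signs aside, at the transition state: acetonitrile in the conductor-like model lowers the barrier in 31 of them, leaves it about the same in 36 and raises it in 33; this step is among the 36 with about the same barrier; in SMD acetonitrile leaves this step's barrier about the same.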